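Take the reaction as drawn, `[CH:6]#[N+:2][NH-:8].Fc1ccc([C:7]#[CH:9])cc1>>Fc1ccc(-[c:7]2[nH:8][n:2][cH:6][cH:9]2)cc1`, and look at what sits on its reacting atoms. As drawn, from left to right, this step is a 1,3-dipolar cycloaddition of a nitrile imine to an alkyne.

What does the nitrile imine `[CH:6]#[N+:2][NH-:8]` carry? Hydrogens and nothing else. C6 bears one hydrogen, N8 bears one hydrogen, and N2, between them, bears no group at all. You can read the formal charges off the drawing as well: plus on N2, minus on N8. C6 is joined to N2 by a triple bond, and N2 is joined to N8 by a single bond.

And the alkyne `Fc1ccc([C:7]#[CH:9])cc1`? Here the two reacting carbons differ. C9 bears one hydrogen. C7 bears a benzene ring, and that ring has a fluorine on the carbon opposite the one bonded to C7. So the one group beyond hydrogen at any of the reacting atoms stands on C7.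

Which bonds have to form? Two of them. C6-C9 forms, joining the two carbons that bear hydrogen, one from each partner. N8-C7 forms, joining the nitrogen that bears hydrogen to the carbon that bears the fluorinated ring. Does anything break? Nothing does: every atom keeps the neighbours it has on the left. What becomes of the two triple bonds, then? C6-N2 and C9-C7 are drawn triple on the left, and both stand as ring bonds in the product `Fc1ccc(-[c:7]2[nH:8][n:2][cH:6][cH:9]2)cc1`. N2-N8 stays in place as a ring bond there too.

What do you end up with? The product carries a five-membered ring of three carbons and two nitrogens. Go round it and you meet C7, N8, N2, C6, C9, and then C7 again. N8, C6 and C9 each still bear their hydrogen, N2 still bears no group, and the fluorinated ring stays on C7, which now has N8 as a neighbour.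

At the saddle point, C6, N2, N8, C7 and C9 form a ring of five atoms.

At B3LYP-D3(BJ)/def2-SVP in the gas phase: electronic energies, counted from the complex of the two partners; a bond's progress is the share made of its change in Wiberg bond order between the path's two ends. The barrier comes to 11.7 kcal/mol, the reaction energy to -104.0 kcal/mol. The saddle point has C6-C9 at 2.31 Å (bond order 0.24) and N8-C7 at 2.49 Å (bond order 0.17). At the saddle point the two forming bonds have come 16% of their way on the mean; its class, 149 steps computed alike, has a median of 15%, with eight of ten from 13% to 17%: this step lies at the upper edge of that span, within a point of its end. These steps split at their median reaction energy, -107.9 kcal/mol: the more downhill half has its saddle points at a median of 14%, the other half at 16%: 2 points apart, the more downhill half the less far along, but step by step the tie is weak (a correlation of +0.44 between reaction energy and progress; under +0.50): in this class the two halves do not part clearly; this step is of the less downhill half. From class to class: of the 87 classes computed alike, the third whose median reaction energies are the most downhill (-107.9 kcal/mol to -31.5 kcal/mol) has its classes' saddle points at a median of 27%, the middle third 39%, the third at the uphill end (-9.5 kcal/mol to +39.7 kcal/mol) 51%; this step's class, at -107.9 kcal/mol, is of the first third; for related steps textbooks know this direction, the more downhill the earlier the saddle point, as the Hammond postulate. In this step's class the bonds have come within 2 points of the class's median in eight of ten or more of the steps: so much to allow for on a next step of the class.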